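The forecaster in this case had the drawn structures before it and no number of the calculation: no energy, no length, no bond order. The reaction as drawn, with labels on the reacting atoms, is `COc1nc2ccccc2cc1C[N@H+:7](Cc1ccco1)[C@:3](Oc1ccccc1)(OC(C)(C)C)[O-:4].[nH:8]1[c:6](=[O:9])cccc1>>c1cccc(O[C@@:3]([N:7](Cc2ccco2)Cc2c(nc3ccccc3c2)OC)(OC(C)(C)C)[OH:4])c1.[OH:9][c:6]1[n:8]cccc1`. As drawn, the step is a proton relay through 2-pyridone that turns a zwitterionic tetrahedral adduct into the neutral form. In the substrate, C3 carries O4 with a formal negative charge, a phenoxy oxygen, a tert-butoxy oxygen and N7. N7 has a formal positive charge and bears H7, a methylene to the furan ring and a methylene to the methoxy-substituted bicyclic ring. In the pyridone, N8 bears H8, and C6, next to N8 in the ring, bears O9. Two bonds form, O4-H8 and H7-O9, and two break, N7-H7 and N8-H8.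

From these structures the forecaster reasoned that the separated charges on N7 and O4 would be very costly in the gas phase. It judged that O4 would be a strong base, even with two further oxygens on C3. It also judged that the ammonium at N7 would be a strong acid. The forecaster expected short, strong contacts between the pyridone and both charged sites in the reactants, and it reasoned that the energy profile should be nearly flat. The forecaster thought that the barrier would be mainly the cost of reorganising the ring formed by the partners and of an ion-like pyridone. For the transition state, the forecaster reasoned that the alkoxide would be the driving force, and it expected H8 to be well advanced from N8 towards O4. The forecaster reasoned that O9 would become a good base only as N8 lost its proton, and it expected H7 to remain on the N7 side.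

Geometries and energies are those of OrbMol v2, a neural network potential. The scale is gas-phase electronic energy, from the minimum on the reactant side; in that minimum the molecules form a single complex. Between the two sides stands a -1.0 kcal/mol reaction energy from the first minimum to the last, where the products stay together as one complex. For this step the calculation arrives at a barrier that comes to 6.1 kcal/mol. The blind guess of 3.0 kcal/mol for the barrier lies 3.1 kcal/mol under the calculated value. Only one starting arrangement and conformer of the partners was followed.

The geometries come next. The two bonds that break appear as N7-H7 at 1.05 Å at the reactant end and N8-H8 at 1.05 Å in the path's first minimum. The two that form appear as O4-H8 at 1.00 Å at the product end and H7-O9 at 1.00 Å at the path's product end.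

For the electronic picture of these bonds, GFN2-xTB gave the Wiberg bond orders. Around H8 the computation returns O4-H8 with a bond order of 0.52 at the saddle and N8-H8 with a bond order of 0.34. Around H7 it has N7-H7 with a bond order of 0.66 and H7-O9 with a bond order of 0.23. Beyond the bonds to hydrogen stand C3-O4 with a bond order of 1.13 and O9-C6 with a bond order of 1.38.

The lengths complete the account. For H7 the computed structure has N7-H7 at 1.12 Å in the transition state and H7-O9 at 1.43 Å in the transition state. The forecast of 1.45 Å for H7-O9 is 0.02 Å longer than the calculated value. For H8 it has an O4-H8 distance of 1.14 Å in the transition structure and N8-H8 at 1.37 Å in the transition state. The forecast of 1.30 Å for N8-H8 is 0.07 Å shorter than the calculated value. The potential was built to copy ωB97M-V with def2-TZVPD. To match DFT on steps of this kind, the energy of the saddle point was lowered by three tenths of a kcal/mol. Zero-point energy is not part of the electronic energies, and a hydrogen moves in this step.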